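Which groups sit on the reacting atoms? Read the labels off `CCC[C:2](=[C:1]=[O:10])[C:8](C)=[O:6].C[C:7]#[CH:9]>>CCC[c:2]1[c:1](=[O:10])[cH:9][c:7](C)[o:6][c:8]1C`: C1 is a ketene carbon that carries O10 and is joined to C2. C2 bears a propyl group and is also joined to C8, a carbonyl carbon that holds O6 and a methyl group. In the alkyne, C7 bears a methyl group and C9 bears a hydrogen.

What happens to these atoms? As drawn, from left to right, this step is a [4+2] cycloaddition of an alpha-oxoketene with an alkyne to a 4H-pyran-4-one. Two bonds form, O6-C7 and C1-C9. O6-C8 drops to a single bond, C8-C2 rises to a double bond, C2-C1 drops to a single bond and C7-C9 drops to a double bond. The product `CCCc1c(C)oc(C)cc1=O` holds a six-membered ring.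

How hard should this step be? The forecaster judged the alpha-oxoketene very reactive, but it judged the alkyne a poor partner with only a weak methyl group. It reasoned that alkynes gave higher barriers than alkenes because the reacting pi bond was stronger. The forecaster expected a step that ran downhill because two new single bonds would replace two pi bonds. It reasoned that one of these was a weak ketene pi bond. The forecaster thought that the product ring would gain some cyclic delocalization.

How high is the barrier, then? Before any number, what follows is electronic energy at ωB97M-V/def2-TZVP on geometries from B3LYP-D3(BJ)/def2-SVP in the gas phase wherever nothing else is named, with each barrier counted from the separated molecules. This step has a barrier in electronic energy above the separated molecules at ωB97M-V/def2-TZVP//B3LYP-D3(BJ)/def2-SVP in the gas phase that comes to 22.6 kcal/mol. The blind forecast of 23.0 kcal/mol for the barrier in electronic energy above the separated molecules at ωB97M-V/def2-TZVP//B3LYP-D3(BJ)/def2-SVP in the gas phase was 0.4 kcal/mol too high, which counts as a hit.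

Does the count have to begin with the separated molecules? The two partners can also form a complex, and the count can start there. That starting point brings a barrier in electronic energy above the complex of the two partners at ωB97M-V/def2-TZVP//B3LYP-D3(BJ)/def2-SVP in the gas phase that comes to 25.5 kcal/mol.

How far apart do the two starting points lie? Counted from the complex of the two partners the barrier in electronic energy at B3LYP-D3(BJ)/def2-SVP in the gas phase is 3.6 kcal/mol higher than counted from the separated molecules. Keep basis-set superposition in mind: with a double-zeta basis, partners that sit close use each other's basis functions, so the complex and the saddle point both come out a few kcal/mol too low relative to the separated molecules.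

What do other levels give for the same structures? On the geometries optimised at B3LYP-D3(BJ)/def2-SVP, the saddle point's and those of the minima on both sides, the barrier in electronic energy above the separated molecules in the gas phase comes to 16.2 kcal/mol at B3LYP-D3(BJ)/def2-SVP, 22.5 kcal/mol at M06-2X/6-311+G(d,p), 23.5 kcal/mol at ωB97X-D/def2-TZVP and 22.6 kcal/mol at ωB97M-V/def2-TZVP. Taking the functionals one at a time, set against B3LYP-D3(BJ)/def2-SVP, M06-2X/6-311+G(d,p)//B3LYP-D3(BJ)/def2-SVP raises the barrier, counted from the separated molecules, by 6.3 kcal/mol, both in electronic energy in the gas phase. Next in the row, set against B3LYP-D3(BJ)/def2-SVP, ωB97X-D/def2-TZVP//B3LYP-D3(BJ)/def2-SVP raises the barrier, counted from the separated molecules, by 7.3 kcal/mol, both in electronic energy in the gas phase.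

And the medium? For the first solvent, going from the gas phase to a conductor-like polarizable continuum model of acetonitrile at B3LYP-D3(BJ)/def2-SVP, in electronic energy, raises the barrier, counted from the separated molecules, by 2.1 kcal/mol, and going from the gas phase to the SMD (solvation model based on density) continuum model of acetonitrile at B3LYP-D3(BJ)/def2-SVP, in electronic energy, raises the barrier, counted from the separated molecules, by 2.1 kcal/mol. For the second solvent, going from the gas phase to a conductor-like polarizable continuum model of toluene at B3LYP-D3(BJ)/def2-SVP, in electronic energy, raises the barrier, counted from the separated molecules, by 1.2 kcal/mol, and going from the gas phase to the SMD (solvation model based on density) continuum model of toluene at B3LYP-D3(BJ)/def2-SVP, in electronic energy, raises the barrier, counted from the separated molecules, by 1.2 kcal/mol.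

Where does the step lead? The calculation finds a reaction energy in electronic energy between the separate, relaxed molecules of the two sides at ωB97M-V/def2-TZVP//B3LYP-D3(BJ)/def2-SVP in the gas phase that comes to -59.6 kcal/mol. On this quantity, the blind forecast of -45.0 kcal/mol for the reaction energy in electronic energy between the separate, relaxed molecules of the two sides at ωB97M-V/def2-TZVP//B3LYP-D3(BJ)/def2-SVP in the gas phase was 14.6 kcal/mol too high. The path has a reaction energy in electronic energy between the minima at the two ends of the path at ωB97M-V/def2-TZVP//B3LYP-D3(BJ)/def2-SVP in the gas phase that comes to -56.6 kcal/mol. It also shows a reaction energy in electronic energy between the minima at the two ends of the path at B3LYP-D3(BJ)/def2-SVP in the gas phase that comes to -61.2 kcal/mol.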